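Which bonds are new and which are gone when the open chain closes up in `Cl[C:7](COC/[CH:9]=[CH:5]/[CH:8]=[CH2:6])=[CH2:2]>>Cl[C@@:7]12COC[C@@H:9]1[CH:5]=[CH:8][CH2:6][CH2:2]2`?

The step drawn here, read from left to right, is an intramolecular Diels-Alder reaction.

In the reactant `[CH2:6]=[CH:8]/[CH:5]=[CH:9]/COC[C:7](=[CH2:2])Cl`, a chlorine atom stands on C7, and C2, its partner in the double bond, is a methylene end. At the other end of the chain, C6 is a second methylene end, the terminus of the conjugated diene C6, C8, C5, C9. C8 and C5 each bear one hydrogen. C9 also bears one hydrogen, and it carries the link to C7: a methylene, an ether oxygen and a second methylene. The C5-C9 double bond is drawn trans. The product `Cl[C@:7]12[CH2:2][CH2:6][CH:8]=[CH:5][C@H:9]1COC2` is a bicycle: a six-membered carbocycle of C7, C9, C5, C8, C6 and C2, fused along C9-C7 to a five-membered ring that holds the ether oxygen. Two bonds form: C6-C2 joins the two methylene ends, and C9-C7 joins the two carbons that carry the link. C6-C8, C5-C9 and C2-C7 each drop to a single bond, and C8-C5 rises to a double bond, the one carbon-carbon double bond of the product. The chlorine atom now stands on a ring-fusion carbon.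

Throughout this class one molecule becomes another; a single level serves throughout, B3LYP-D3(BJ)/def2-SVP in the gas phase, for geometries and harmonic frequencies too; a reaction energy here is the product side's energy less the reactant side's, taken between the reactant and the product, each at its lowest located minimum; each species counts as an ideal gas at 1 atm, 298.15 K. The electronic reaction energy of this step, -38.2 kcal/mol, becomes -31.3 kcal/mol in free energy: the correction amounts to +6.9 kcal/mol. Zero-point energy and thermal enthalpy give +2.3 kcal/mol of the correction, the entropy term +4.6 kcal/mol. Class aside, over 14,077 computed steps in which one molecule becomes another, none larger than 26 non-hydrogen atoms, the middle one of the corrections is 0.0 kcal/mol; four in five stay between -1.7 kcal/mol and +2.8 kcal/mol; without a class to go by, the estimate is the electronic reaction energy itself, give or take 2.8 kcal/mol. In this one class 360 steps are counted: median correction +7.5 kcal/mol, four fifths of them between +6.3 kcal/mol and +9.1 kcal/mol; the step told here stands inside that range. The reaction energy in free energy of a further step of this class is estimated by its electronic reaction energy plus 7.5 kcal/mol, the margin being 1.6 kcal/mol, that range's farthest reach from its median; such a margin covers the correction alone and says nothing of how accurate either reaction energy is. This step by the coarser rule: -38.2 kcal/mol unchanged, against -31.3 kcal/mol from the calculation, a gap of 6.9 kcal/mol, outside that rule's margin of 2.8 kcal/mol. With the class known, -38.2 kcal/mol plus 7.5 kcal/mol comes to -30.7 kcal/mol, which leaves 0.6 kcal/mol to the computed -31.3 kcal/mol, inside the class's margin of 1.6 kcal/mol; here the class's rule comes nearer.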